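`CC[C:3]1=[CH:4][CH2:1][S:2](=O)(=O)[C@H:6]1c1ccccc1`

The reactant is a five-membered ring that holds one sulfur atom. S2 carries two oxo groups and is bonded to C1, a methylene carbon, and to C6, which bears a phenyl group. C6 is joined to C3, which bears an ethyl group and is double-bonded to C4, and C4 is joined to C1. The step as drawn is `CC[C:3]1=[CH:4][CH2:1][S:2](=O)(=O)[C@H:6]1c1ccccc1>>CC/[C:3]([CH:4]=[CH2:1])=[CH:6]\c1ccccc1.O=[S:2]=O`. The step drawn here, read from left to right, is a cheletropic loss of sulfur dioxide from a 3-sulfolene to a diene. C1-S2 and C6-S2 break, C1-C4 and C3-C6 each rise to a double bond, and C4-C3 drops to a single bond.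

From the structures one would expect both carbon-sulfur bonds to stretch in concert. The forecaster reasoned that the developing double bond at C6 should spread into the phenyl ring, which would bring the barrier below that of the parent sulfolene. It thought the ethyl group on C3 would do little. The forecaster reasoned that the loss of two carbon-sulfur bonds would be balanced against a conjugated diene and very stable sulfur dioxide. It thought conjugation of the diene with the phenyl ring would make the product side more stable, and it expected a step slightly uphill.

For the energies of this step, energies are given in electronic energy at ωB97M-V/def2-TZVP//B3LYP-D3(BJ)/def2-SVP in the gas phase, unless something else is named, and a barrier is counted from the reactant at its lowest located minimum. For the climb to the saddle point, the calculation gives a 32.8 kcal/mol barrier in electronic energy above the reactant at its lowest located minimum at ωB97M-V/def2-TZVP//B3LYP-D3(BJ)/def2-SVP in the gas phase. Concerning that climb, the blind forecast of 31.0 kcal/mol for the barrier in electronic energy above the reactant at its lowest located minimum at ωB97M-V/def2-TZVP//B3LYP-D3(BJ)/def2-SVP in the gas phase came out 1.8 kcal/mol too low, which counts as a hit.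

Other kinds of energy start from the same saddle point. Zero-point energy enters first, with a 30.9 kcal/mol barrier in electronic energy with zero-point energy above the reactant at its lowest located minimum at ωB97M-V/def2-TZVP//B3LYP-D3(BJ)/def2-SVP in the gas phase. The enthalpy of activation is the difference in enthalpy between the saddle point and the reactant. Its entry here is a 31.3 kcal/mol barrier in enthalpy above the reactant at its lowest located minimum at ωB97M-V/def2-TZVP//B3LYP-D3(BJ)/def2-SVP in the gas phase. Next stands a 30.1 kcal/mol barrier in free energy (harmonic, 1 atm) above the reactant at its lowest located minimum at ωB97M-V/def2-TZVP//B3LYP-D3(BJ)/def2-SVP in the gas phase. The low modes, treated apart, yield a 30.2 kcal/mol barrier in free energy (low modes after Grimme, 1 atm) above the reactant at its lowest located minimum at ωB97M-V/def2-TZVP//B3LYP-D3(BJ)/def2-SVP in the gas phase. The change of standard state brings two values: a 30.1 kcal/mol barrier in free energy (harmonic, 1 M) above the reactant at its lowest located minimum at ωB97M-V/def2-TZVP//B3LYP-D3(BJ)/def2-SVP in the gas phase and a 30.2 kcal/mol barrier in free energy (low modes after Grimme, 1 M) above the reactant at its lowest located minimum at ωB97M-V/def2-TZVP//B3LYP-D3(BJ)/def2-SVP in the gas phase.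

The same geometries can also carry other levels. On the geometries optimised at B3LYP-D3(BJ)/def2-SVP, the saddle point's and those of the minima on both sides, the barrier in electronic energy above the reactant at its lowest located minimum in the gas phase comes to 19.3 kcal/mol at B3LYP-D3(BJ)/def2-SVP, 24.0 kcal/mol at B3LYP-D3(BJ)/def2-TZVP, 29.1 kcal/mol at M06-2X/6-31G(d), 32.6 kcal/mol at ωB97X-D/def2-TZVP and 32.8 kcal/mol at ωB97M-V/def2-TZVP. Seen as steps away from the geometry's own level, going from B3LYP-D3(BJ)/def2-SVP to B3LYP-D3(BJ)/def2-TZVP//B3LYP-D3(BJ)/def2-SVP, in electronic energy in the gas phase, raises the barrier, counted from the reactant at its lowest located minimum, by 4.7 kcal/mol. In the same comparison, going from B3LYP-D3(BJ)/def2-SVP to M06-2X/6-31G(d)//B3LYP-D3(BJ)/def2-SVP, in electronic energy in the gas phase, raises the barrier, counted from the reactant at its lowest located minimum, by 9.8 kcal/mol. On that footing, going from B3LYP-D3(BJ)/def2-SVP to ωB97X-D/def2-TZVP//B3LYP-D3(BJ)/def2-SVP, in electronic energy in the gas phase, raises the barrier, counted from the reactant at its lowest located minimum, by 13.2 kcal/mol.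

Two solvents enter last, each through two continuum models. Going from the gas phase to a conductor-like polarizable continuum model of acetonitrile at B3LYP-D3(BJ)/def2-SVP, in electronic energy, raises the barrier, counted from the reactant at its lowest located minimum, by 1.4 kcal/mol, and going from the gas phase to the SMD (solvation model based on density) continuum model of acetonitrile at B3LYP-D3(BJ)/def2-SVP, in electronic energy, raises the barrier, counted from the reactant at its lowest located minimum, by 1.2 kcal/mol. Going from the gas phase to a conductor-like polarizable continuum model of toluene at B3LYP-D3(BJ)/def2-SVP, in electronic energy, moves the barrier, counted from the reactant at its lowest located minimum, by 0.8 kcal/mol, which counts as about the same, and going from the gas phase to the SMD (solvation model based on density) continuum model of toluene at B3LYP-D3(BJ)/def2-SVP, in electronic energy, moves the barrier, counted from the reactant at its lowest located minimum, by 0.6 kcal/mol, which counts as about the same.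

What remains is where the step leads. The path ends with a 12.3 kcal/mol reaction energy in electronic energy between the minima at the two ends of the path at ωB97M-V/def2-TZVP//B3LYP-D3(BJ)/def2-SVP in the gas phase. Its geometry level shows a -1.1 kcal/mol reaction energy in electronic energy between the minima at the two ends of the path at B3LYP-D3(BJ)/def2-SVP in the gas phase. Product separation brings an 18.8 kcal/mol reaction energy in electronic energy between the separate, relaxed molecules of the two sides at ωB97M-V/def2-TZVP//B3LYP-D3(BJ)/def2-SVP in the gas phase. The blind forecast of 4.0 kcal/mol for the reaction energy in electronic energy between the separate, relaxed molecules of the two sides at ωB97M-V/def2-TZVP//B3LYP-D3(BJ)/def2-SVP in the gas phase came out 14.8 kcal/mol too low.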